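The question is how high the barrier of the step `O=[C:1]1[CH:9]=[C:4](F)[C@H:6]1Cl>>O=[C:1]=[CH:9]/[C:4](F)=[CH:6]\Cl` stands and what its transition state looks like.

The forecaster saw the structures, the bonds that change, the level, the medium and what was asked; it saw no number of the calculation. The reactant as drawn has a four-membered ring with a carbonyl group, a fluorine and a chlorine on it. The carbonyl oxygen stands on C1, the fluorine on C4 and the chlorine on C6, while C9 carries a hydrogen and the ring double bond to C4. In the drawn product no ring is left: C1 bears the oxygen and a double bond to C9, the chain runs on through C4, and C6 ends it with the chlorine. C1-C6 breaks, C1-C9 rises to a double bond, C4-C6 rises to a double bond, and C9-C4 drops to a single bond. The product is drawn with the chlorine on the same side of the C4-C6 double bond as C9.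

As drawn, from left to right, this step is an electrocyclic ring opening of a cyclobutenone to a vinylketene.

From these structures the forecaster reasoned that the carbonyl should ease the opening, because the growing ketene would take up the electrons of the breaking bond. The forecaster judged the chlorine on C6 to be the decisive group. The forecaster inferred from the drawn product that the chlorine would have to rotate inward toward the ketene. It argued that a halogen with lone pairs should prefer the outward path, and it expected an inward turn to cost energy. The forecaster judged its barrier from the help of the carbonyl and the cost of the inward chlorine. At the transition state the breaking bond should be stretched, and the twist at C6 should be only partly complete. The forecaster set its length for C1-C6 from that picture. The forecaster expected the opening to be close to thermoneutral or mildly exothermic. It thought the geometry would lie between closed ring and open ketene, so the transition state should be central.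

Now to the calculation. Energies are given in electronic energy at ωB97M-V/def2-TZVP//B3LYP-D3(BJ)/def2-SVP in the gas phase, unless something else is named, and a barrier is counted from the reactant at its lowest located minimum. The saddle point that connects the two sides has a single imaginary frequency of 529i cm-1, and the path runs in one stage. To cross it, the molecule has to pay a barrier of 30.3 kcal/mol in electronic energy above the reactant at its lowest located minimum at ωB97M-V/def2-TZVP//B3LYP-D3(BJ)/def2-SVP in the gas phase. The blind forecast of 31.0 kcal/mol for the barrier in electronic energy above the reactant at its lowest located minimum at ωB97M-V/def2-TZVP//B3LYP-D3(BJ)/def2-SVP in the gas phase was 0.7 kcal/mol too high, which counts as a hit. For the two sides of the step, the computed balance is a -2.7 kcal/mol reaction energy in electronic energy between the separate, relaxed molecules of the two sides at ωB97M-V/def2-TZVP//B3LYP-D3(BJ)/def2-SVP in the gas phase.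

The geometry comes next. Along the breaking bond, the optimised structures have C1-C6 measuring 1.58 Å at the reactant end of the path and C1-C6 measuring 2.15 Å at the transition state. The forecast of 2.12 Å for C1-C6 was 0.03 Å too short, which counts as a hit.

The electronic side of the opening needs its terms defined: bond orders are Wiberg bond orders in the IAO basis and charges are IAO charges, at B3LYP-D3(BJ)/def2-SVP. At one end of the breaking bond stands 0.38 e on C1 at the reactant end of the path, beside 0.43 e on C1 at the transition state. The other end carries -0.18 e on C6 at the reactant end of the path, beside -0.29 e on C6 at the transition state. All four changing bonds can then be read at the saddle point, which has a bond order of 0.38 for C1-C6 and a bond order of 1.32 for C1-C9. The remaining pair stands at a bond order of 1.29 for C4-C6 and a bond order of 1.38 for C9-C4. C1-C6 stands at 61% of its change in bond order. Concerning the position of the saddle point on the path, the blind forecast that the transition state would be central does not hold: the saddle point is late.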